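A forecaster working from the structures alone could see the atoms, the bonds that change, the level of theory and the medium, and could see no number from the calculation. The step before it was `C[S@+:5]([CH-:3]C1CC1)[C:2](C)(C)[CH3:9]>>C[S:5][CH2:3]C1CC1.C[C:2](C)=[CH2:9]`. The step drawn here, read from left to right, is an alpha',beta elimination of a free sulfonium ylide over five centres, the ylide carbon taking the beta hydrogen, giving an alkene and a sulfide. In the reactant, S5 carries a formal positive charge and three carbons: a methyl group, the tert-butyl carbon C2 and C3. C3 carries the formal negative charge, one hydrogen and a cyclopropyl group. C9 is one of the three methyl carbons on C2, and H9 is one of the hydrogens on C9. As drawn, H9-C3 forms, while H9-C9 and C2-S5 break. C9-C2 rises to a double bond, so the right-hand side shows an alkene and a sulfide. C3 ends as a methylene carbon that links S5 to the cyclopropyl group.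

The forecaster reasoned that the cyclopropyl group would stabilise C3 only weakly and that C3 would be a strong base. It also expected C2, a tertiary carbon, to hold a long and weak bond to S5. The partly formed double bond should gain stabilisation from its substituents. Both features should lower the barrier. Against them, a bent path for H9 within the cyclic arrangement should cost some energy. The barrier was expected to settle where these effects balance. The forecaster expected a neutral sulfide and a free alkene to make the step clearly exothermic. It guessed a stretched H9-C9 and a lengthened C2-S5 at the saddle point. The forecaster concluded that both coordinates would be partly developed and that the transition state would be central.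

Unless the sentence names something else, read every energy as electronic energy at ωB97M-V/def2-TZVP on geometries from B3LYP-D3(BJ)/def2-SVP in the gas phase and every barrier as measured from the reactant at its lowest located minimum. The calculation finds a barrier that comes to 20.7 kcal/mol above the reactant at its lowest located minimum, in electronic energy at ωB97M-V/def2-TZVP//B3LYP-D3(BJ)/def2-SVP in the gas phase. The blind forecast of 23.0 kcal/mol for the barrier in electronic energy above the reactant at its lowest located minimum at ωB97M-V/def2-TZVP//B3LYP-D3(BJ)/def2-SVP in the gas phase came out 2.3 kcal/mol too high. The overall step comes with a -29.7 kcal/mol reaction energy between the separate, relaxed molecules of the two sides, in electronic energy at ωB97M-V/def2-TZVP//B3LYP-D3(BJ)/def2-SVP in the gas phase.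

The geometry comes next. The migrating hydrogen starts from an H9-C9 distance of 1.10 Å at the reactant end of the path, and the optimised saddle point has an H9-C9 distance of 1.21 Å at the transition state. The forecast of 1.32 Å for H9-C9 came out 0.11 Å too long. For the carbon-sulfur bond, the path has a C2-S5 distance of 1.96 Å at the reactant end of the path and a C2-S5 distance of 2.45 Å at the transition state. The forecast of 2.35 Å for C2-S5 came out 0.10 Å too short, which counts as a hit. The forming bond has an H9-C3 distance of 1.72 Å, set against an H9-C3 distance of 1.10 Å at the product end of the path. The saddle point also has an angle H9-C9-C2-S5 of 1° at the transition state.

Charges are IAO charges and bond orders are Wiberg bond orders in the IAO basis, at B3LYP-D3(BJ)/def2-SVP. At the saddle point the calculation has H9-C3 with a bond order of 0.24 at the transition state, H9-C9 with a bond order of 0.70 and C2-S5 with a bond order of 0.36. The bond between the alkene carbons appears as C9-C2 with a bond order of 1.21. The sulfur centre shows a charge of 0.68 e on S5 at the reactant end of the path beside a charge of 0.40 e on S5 at the transition state. The ylide carbon shows a charge of -0.64 e on C3 at the reactant end of the path beside a charge of -0.46 e on C3 at the transition state.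

How far has each bond come? H9-C3 has covered 25% of the way to its product bond order, and H9-C9 has covered 27% of the way to its product bond order. C2-S5 has covered 48% of the way to its product bond order. Across the three bonds, the calculation has a synchronicity of 0.78 at the transition state. The three forming and breaking bonds have made 34% of their change in bond order on average at the transition state. The blind forecast that the transition state would be central does not hold: the saddle point is early.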